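The question is how the endo and the exo path compare in their transition states and their barriers when `CCS/[CH:2]=[CH:4]/[CH:8]=[CH2:9]` combines with `O=C1OC(=O)[CH:3]=[CH:5]1`.

The two paths start from the same two molecules and make the same bonds; what differs is the name of the path and the product it reaches. The diene is a chain of four carbons, C2, C4, C8 and C9, with a double bond between C2 and C4, another between C8 and C9, the ethylthio group on C2 and a methylene end at C9. Its partner is a five-membered ring that holds a ring oxygen, two carbonyl groups and the double bond between C3 and C5. In the same step two bonds form, C9-C5 and C2-C3, and they join the ends of the chain to the two ring carbons. Four other bonds change their drawn order: C8-C4 rises to a double bond, C9-C8 drops to a single bond, C4-C2 drops to a single bond and C5-C3 drops to a single bond. The carbons C2, C4, C8, C9, C5 and C3 then make up a new six-membered ring, fused to the five-membered one. At the transition state of either path the reacting atoms form a ring of six atoms. The endo path ends in `CCS[C@@H:2]1[CH:4]=[CH:8][CH2:9][C@@H:5]2C(=O)OC(=O)[C@H:3]12` and the exo path in `CCS[C@H:2]1[CH:4]=[CH:8][CH2:9][C@@H:5]2C(=O)OC(=O)[C@H:3]12`; the labels show the same rings and a different configuration at C2 alone.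

Three questions stay open. How long are the forming bonds at each transition state? How high is each barrier, and how large is the gap between them? Once the gap stands, what separates the two transition states?

At the saddle point of the endo path the two forming bonds can be read directly, and C9-C5 at the endo transition state, 2.02 Å, is shorter than C2-C3, 2.53 Å. The exo path reaches its own saddle point with the same two forming bonds, and C9-C5 at the exo transition state, 2.03 Å, is shorter than C2-C3, 2.55 Å.

Now the energies. The level is ωB97M-V/def2-TZVP//B3LYP-D3(BJ)/def2-SVP in the gas phase and the energies are given in electronic energy, unless something else is named; a barrier is counted from the separated molecules. Setting the two paths side by side, from the exo path to the endo path the barrier in electronic energy above the separated molecules at ωB97M-V/def2-TZVP//B3LYP-D3(BJ)/def2-SVP in the gas phase goes down by 3.0 kcal/mol, from 13.0 kcal/mol to 10.0 kcal/mol. The endo path is favoured over the exo path, of the paths computed.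

The question that remains is what separates the two transition states. Bond orders enter now: bond orders are Wiberg bond orders in the IAO basis, at B3LYP-D3(BJ)/def2-SVP. For the saddle points themselves, the two paths are about the same in the C9-C5 distance, the C2-C3 distance, the mean share of their change in bond order that the two forming bonds have made and the synchronicity, all at the transition state. How far along the reaction does each saddle point stand? The transition state is early in both paths. Which of the two new bonds has come further on each path? At the endo transition state, C9-C5 is further along than C2-C3, and at the exo transition state, C9-C5 is further along than C2-C3.

The two paths part at C2 in the products. For these two products, the reaction energy in electronic energy between the separate, relaxed molecules of the two sides at ωB97M-V/def2-TZVP//B3LYP-D3(BJ)/def2-SVP in the gas phase on the exo path, -45.7 kcal/mol, is lower than that on the endo path, -44.2 kcal/mol. A last look returns to the pair of barriers: the barrier in electronic energy above the separated molecules at B3LYP-D3(BJ)/def2-SVP in the gas phase on the endo path, 1.7 kcal/mol, is lower than that on the exo path, 4.0 kcal/mol.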